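The forecaster thought first of a small ring. It reasoned that four reacting atoms would give poor orbital overlap. The forecaster argued that the carbon of the migrating cyano group would have little tendency to bridge, so it expected a costly step. The forecaster judged that the two methyl groups would help the carbon that gives up the cyano group, and it thought that the nitrogen on the oxygen would weaken the carbon-oxygen bond. With the two sides assumed close in energy, the transition state was expected to be central. The forecaster pictured the cyano carbon between its old and its new partner, with both of its contacts stretched, and it guessed that the contact to oxygen would be the shorter of the two.

What do the drawn structures say? The reactant is `C=[C:4]([O:2]N)[C:7](C)(C)[C:6]#N`. C4 is a vinylic carbon that carries the aminooxy group through O2, and beside it stands the quaternary C7, which holds two methyl groups and the cyano carbon C6. The products are `C=[C:4]=[C:7](C)C` and `N#[C:6][O:2]N`. Between the two pictures C4-O2 breaks, C7-C6 breaks, and O2-C6 forms. C7-C4 rises to a double bond, the second one of the allene. The reacting atoms C4, O2, C6 and C7 make a ring of four atoms at the transition state.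

The energies are electronic energies at B3LYP-D3/TZVP in the gas phase, each side as the set optimised it, each molecule on its own: the energies and the saddle point come from the RGD1 data set, which assigned the saddle point to this reaction with a trained classifier and reports no path followed from it at a DFT level. Ours are the bond orders (Wiberg, IAO basis) and the IAO charges, at B3LYP-D3(BJ)/def2-SVP on the set's geometries.

Where does the cyano carbon stand at the saddle point? The optimised geometry has O2-C6 measuring 1.51 Å at the transition state. The forecast of 1.95 Å for O2-C6 was 0.44 Å too long.

How long is its bond to the quaternary carbon? The same geometry shows C7-C6 measuring 1.68 Å. On this length, the forecast of 2.05 Å for C7-C6 was 0.37 Å too long.

And the third side of the ring? In the calculation it comes out as C4-O2 measuring 2.03 Å. The bond orders speak to the same two breaking bonds: the bond order of C7-C6 at the transition state, 0.68, is larger than that of C4-O2, 0.32. The new bond to oxygen shows an O2-C6 bond order of 0.74 at the transition state, and the carbon-carbon bond that becomes part of the allene shows a C7-C4 bond order of 1.22.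

How far has each bond come? Counted as shares of the change, O2-C6 has made 63% of its change in bond order, and C4-O2 has made 69% of its change in bond order. For the bond that releases the cyano group, C7-C6 has made 33% of its change in bond order. At the transition state, O2-C6 is further along than C7-C6, and C4-O2 is further along than C7-C6 at the transition state.

What does that make of the saddle point as a whole? On average the three forming and breaking bonds stand at 55% of their change in bond order at the transition state. As to its position, the blind forecast that the transition state would be central holds: the transition state is central.

How do the two sides compare in energy? The computed balance is a 43.9 kcal/mol reaction energy. At this level, the separate products lie higher than the forecaster assumed in taking the two sides to be close in energy. For the way back the data set has a reverse barrier above the separate products that comes to 40.7 kcal/mol.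

How high is the climb? The forward direction has a barrier above the reactant that comes to 84.6 kcal/mol. The blind forecast of 45.0 kcal/mol for the barrier was 39.6 kcal/mol too low.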